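Which atoms and bonds change in the step drawn below, and what does the calculation of that step say for a further step of its class? As drawn in `C/[N+:9]([CH2-:6])=[CH:1]/C#N.N#CC[CH:2]=[CH2:8]>>C[N:9]1[CH2:6][C@@H:2](CC#N)[CH2:8][C@H:1]1C#N`, a cyano group sits on C1, a methyl group sits on N9, and a cyanomethyl group sits on C2, while C6 and C8 each carry two hydrogens. The step drawn here, read from left to right, is a 1,3-dipolar cycloaddition of an azomethine ylide to an alkene. The left side holds two molecules. The ylide `[CH2-:6]/[N+:9](C)=[CH:1]\C#N` has a positive formal charge on N9 and a negative formal charge on C6, and N9 is drawn doubly bonded to C1. The alkene `[CH2:8]=[CH:2]CC#N` has its double bond between C2 and C8. The right side holds one molecule, `C[N:9]1[CH2:6][C@@H:2](CC#N)[CH2:8][C@H:1]1C#N`, a pyrrolidine with no formal charges, whose five-membered ring runs N9, C6, C2, C8, C1. Two bonds form: C1-C8 is a new bond, and C6-C2 is a new bond. C8-C2 drops to a single bond. The double bond at C1 is gone as well, and C1 carries single bonds alone. C1 and C2 are the two stereocentres of the product, each drawn with a defined configuration. All energies are electronic energies in the gas phase; reaction energies are differences between the separate, relaxed molecules of the two sides; one set of geometries, optimised at B3LYP-D3(BJ)/def2-SVP, serves both levels. This step's reaction energy is -58.6 kcal/mol at B3LYP-D3(BJ)/def2-SVP and -65.0 kcal/mol at ωB97M-V/def2-TZVP: a shift of -6.4 kcal/mol. Over 449 counted steps of this class, the median shift is -6.9 kcal/mol, with eight of ten between -8.5 kcal/mol and -5.0 kcal/mol; this step, one of those counted, lies inside that span. For a further step of this class, the estimate of the reaction energy at ωB97M-V/def2-TZVP is the value at B3LYP-D3(BJ)/def2-SVP less 6.9 kcal/mol, with a margin of 1.9 kcal/mol, that span's farthest reach from its median; that margin is on the change of level alone. Applied to this step, the rule turns -58.6 kcal/mol into -65.5 kcal/mol (less 6.9 kcal/mol); the calculation at ωB97M-V/def2-TZVP has -65.0 kcal/mol; the two values lie 0.5 kcal/mol apart, inside the margin.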